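`CCOC(=O)[C@@H:9](C(C)C)[C:3](=O)[N:5]=[N+:2]=[N-:4]`

Three bonds are at stake: C9-N5 has to form, and both C9-C3 and N5-N2 have to break. Check that claim against the reaction as drawn: `CCOC(=O)[C@@H:9](C(C)C)[C:3](=O)[N:5]=[N+:2]=[N-:4]>>CCOC(=O)[C@@H:9](C(C)C)[N:5]=[C:3]=O.[N:2]#[N:4]`. As drawn, from left to right, this step is a Curtius rearrangement.

In the reactant, C9 carries a hydrogen, an isopropyl group and the ethyl ester group, and its fourth bond goes to the carbonyl carbon C3. On C3 hangs a chain of three nitrogens: N5 is bound to C3, N2 in the middle has the formal positive charge, and N4 at the tip has the formal negative charge. On the product side, C9 is bound to N5, C3 keeps its oxygen, and C3-N5 rises to a double bond, all of this in `CCOC(=O)[C@H:9]([N:5]=[C:3]=O)C(C)C`. N2 and N4 leave as `[N:2]#[N:4]`, in which N2-N4 is drawn as a triple bond. So C9 has to pass from C3 to N5, and N5 has to part with N2.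

The drawing settles which atoms move. Heights and positions on the path have to come from the calculation, and each one deserves checking on its own. What follows is electronic energy at B3LYP-D3(BJ)/def2-SVP in the gas phase wherever nothing else is named, with each barrier counted from the minimum at the reactant end of the path. As for the bonds, charges are IAO charges and bond orders are Wiberg bond orders in the IAO basis.

Take the three labelled bonds one by one: how long is each of C9-N5, C9-C3 and N5-N2, and what bond order does it carry? 1% into the stretch of the path in which the bonds change, the electronic energy at B3LYP-D3(BJ)/def2-SVP in the gas phase stands at 12.0 kcal/mol above the minimum at the reactant end of the path; C9-N5 is 2.39 Å long (bond order 0.02), C9-C3 is 1.55 Å long (0.92), N5-N2 is 1.39 Å long (1.26).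

And how high is the barrier for this step? The calculation gives a barrier of 34.4 kcal/mol in electronic energy above the minimum at the reactant end of the path at B3LYP-D3(BJ)/def2-SVP in the gas phase. Beside it stands a barrier of 26.5 kcal/mol in electronic energy above the minimum at the reactant end of the path at ωB97M-V/def2-TZVP//B3LYP-D3(BJ)/def2-SVP in the gas phase.

Where on the path does the summit stand? The transition state lies at 26% of the stretch of the path in which the bonds change. Is that position early or late, judged by the bonds themselves? Judged by how far the bond changes have come, the transition state is early. What do C9-N5, C9-C3 and N5-N2 look like at that very place? 26% into the stretch of the path in which the bonds change, the electronic energy at B3LYP-D3(BJ)/def2-SVP in the gas phase stands at 34.4 kcal/mol above the minimum at the reactant end of the path; C9-N5 is 2.18 Å long (bond order 0.16), C9-C3 is 1.61 Å long (0.75), N5-N2 is 1.81 Å long (0.47). The point at 26% of that stretch is not the path's end: its energy stands 81.8 kcal/mol above the minimum at the product end of the path. The step has a -47.4 kcal/mol reaction energy in electronic energy between the minima at the two ends of the path at B3LYP-D3(BJ)/def2-SVP in the gas phase.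

Do C9-N5 and N5-N2 change together, or one after the other? Along the path C9-N5 lags behind N5-N2. And C9-C3, set against N5-N2? Along the path C9-C3 lags behind N5-N2. How do those pairs stand at the summit itself? At the transition state, C9-N5 is less advanced than N5-N2, and at the transition state, C9-C3 is less advanced than N5-N2. At what place in the stretch does each of the three bonds reach the middle of its change? N5-N2 reaches half of its change at 17% of the stretch of the path in which the bonds change, C9-C3 reaches half of its change at 48% of that stretch, and C9-N5 reaches half of its change at 55% of that stretch. The path runs in one stage. B3LYP-D3(BJ)/def2-SVP puts this step's reaction energy too high: on the same geometries ωB97M-V/def2-TZVP gives -55.1 kcal/mol.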